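Which bonds have to be made and broken in `C[c:3]1[n:10][n:4][cH:6][n:9][n:7]1.C[C:1]#[C:2]C(F)(F)F>>C[C@:3]12[N:10]=[N:4][C@H:6]([N:9]=[N:7]1)[C:1](C)=[C:2]2C(F)(F)F`?

The step drawn here, read from left to right, is a Diels-Alder reaction of an azine with an alkyne.

C3-C2 and C6-C1 are the two new bonds on the product side. The drawing marks no bond as broken outright; the bonds already present change their order. The left side holds two molecules. One is a six-membered ring of four nitrogens and two carbons, in which N10 and N4 link C3 to C6 along one edge, and N7 and N9 link them along the other. The second is a chain of four carbons with a triple bond between C1 and C2. C3 carries a methyl group and C6 a hydrogen; C1 carries a methyl group and C2 a trifluoromethyl group. The new bonds join C3 to the carbon with the trifluoromethyl group, and C6 to the carbon with the methyl group. The right side is one bicyclic molecule, with C3 and C6 as bridgeheads linked by three two-atom bridges: N10-N4, N7-N9 and C2-C1. In it, N7-N9 and N10-N4 are double bonds, C3-N7, C3-N10, N9-C6 and N4-C6 are single bonds, and C2-C1 is a double bond.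

By reaction energy is meant the difference between the separate, relaxed molecules of the two sides; the geometries come from B3LYP-D3(BJ)/def2-SVP and stay the same at both levels; electronic energies in the gas phase are used throughout. This step's reaction energy reads -41.1 kcal/mol at B3LYP-D3(BJ)/def2-SVP and -34.2 kcal/mol at B3LYP-D3(BJ)/def2-TZVP; the shift is +6.9 kcal/mol. Within the class, over 182 counted steps, the same change of level shifts the reaction energy by +5.2 kcal/mol in the median, by +4.1 kcal/mol to +6.1 kcal/mol in eight of ten; this step, one of those counted, lies over that span. With a further step of this class in hand, its reaction energy at B3LYP-D3(BJ)/def2-SVP plus 5.2 kcal/mol stands for the one at B3LYP-D3(BJ)/def2-TZVP, with a margin of 1.1 kcal/mol, as far as that span reaches from the median; that margin is on the change of level alone. Applied to this step, the rule turns -41.1 kcal/mol into -35.9 kcal/mol (plus 5.2 kcal/mol); the calculation at B3LYP-D3(BJ)/def2-TZVP has -34.2 kcal/mol; the difference, 1.7 kcal/mol, is outside the margin; the rule aside, 6.9 kcal/mol separates the value at B3LYP-D3(BJ)/def2-SVP from the value at B3LYP-D3(BJ)/def2-TZVP.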